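We start with what is drawn on the board: `[CH2:7]=[N+:2]=[N-:6].C[C:1](C)=[CH:3]C1CCCC1>>C[C:1]1(C)[N:6]=[N:2][CH2:7][C@H:3]1C1CCCC1`. On the left stands a chain of three atoms, C7, N2 and N6. C7 is a methylene end with two hydrogens, and it is joined to N2, the central nitrogen, which carries the formal plus charge. N6 is the terminal nitrogen and carries the formal minus charge. The other molecule has its double bond between C1 and C3. C1 bears two methyl groups and no hydrogen. C3 bears one hydrogen and a cyclopentyl group. That group is a saturated ring of five carbons, and it stays untouched in the drawing. C7 and N6 are the two ends of the chain, and C1 and C3 are the two ends of the double bond.

On the right of the arrow the two molecules have become one, with a new ring of five atoms. Going round it we meet C1, N6, N2, C7 and C3. The two methyl groups stay on C1 and the cyclopentyl group stays on C3. Two bonds form, C7-C3 and N6-C1. C3-C1 drops to a single bond, and so does C7-N2.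

The step drawn here, read from left to right, is a 1,3-dipolar cycloaddition of a diazo compound to an alkene. The path has a single stage.

Before we walk the path, a word on terms: here the level is B3LYP-D3(BJ)/def2-SVP in the gas phase, energies are told in electronic energy and a barrier is measured from the complex of the two partners, save where something else is named. Bond orders are Wiberg bond orders in the IAO basis.

Our eyes go to C7-C3 and N6-C1 on the climb: at 26% of the stretch of the path in which the bonds change, the electronic energy at B3LYP-D3(BJ)/def2-SVP in the gas phase is 19.2 kcal/mol above the complex of the two partners, with C7-C3 at 2.38 Å (bond order 0.21), N6-C1 at 2.39 Å (0.17).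

Where does the transition state lie? The transition state comes at 36% of the stretch of the path in which the bonds change. How high does it stand? The calculation gives a 20.5 kcal/mol barrier at B3LYP-D3(BJ)/def2-SVP in the gas phase, in electronic energy, above the complex of the two partners. Right beside it stands a 22.8 kcal/mol barrier at ωB97M-V/def2-TZVP//B3LYP-D3(BJ)/def2-SVP in the gas phase, in electronic energy, above the complex of the two partners. How far have the two forming bonds come there? At the transition state the two forming bonds stand, on average, at 32% of their change in bond order; under 40% counts as early and over 60% as late, so it is early; the per cent of the stretch measures something else, the place on the way.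

On the other side of the transition state we return to C7-C3 and N6-C1: at 74% of the stretch of the path in which the bonds change, the electronic energy at B3LYP-D3(BJ)/def2-SVP in the gas phase is 0.1 kcal/mol below the complex of the two partners, with C7-C3 at 1.80 Å (bond order 0.85), N6-C1 at 1.95 Å (0.69). The point at 74% of that stretch is not the path's end: its energy stands 28.4 kcal/mol above the minimum at the product end of the path. For the step as drawn we have a -28.5 kcal/mol reaction energy at B3LYP-D3(BJ)/def2-SVP in the gas phase, in electronic energy, between the minima at the two ends of the path. B3LYP-D3(BJ)/def2-SVP puts this step's reaction energy too high: on the same geometries ωB97M-V/def2-TZVP gives -36.2 kcal/mol.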